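`C[N+:1]([B-:9](F)(F)[CH2:5][C:6](c1cccc(C#N)c1)=[CH2:8])=[CH2:3]>>C[N:1]([B:9](F)F)[CH2:3][CH2:8][C:6](c1cccc(C#N)c1)=[CH2:5]`

`C[N+:1]([B-:9](F)(F)[CH2:5][C:6](C(F)F)=[CH2:8])=[CH2:3]>>C[N:1]([B:9](F)F)[CH2:3][CH2:8][C:6](C(F)F)=[CH2:5]`

The two reactions drawn here belong to one class: read from left to right, each is a transfer of the allyl group from boron to the imine carbon within the adduct of an allylborane with an imine, over a ring of six, giving an aminoborane.

Same in both: the core of the adduct. N1 carries a methyl group, is double-bonded to the methylene carbon C3 and is bonded to B9, with a formal plus charge on N1 and a formal minus charge on B9. B9 holds two fluorines and the allyl chain: C5 is a methylene bonded to B9 and to C6, and C6 is double-bonded to the terminal methylene C8.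

The bond changes are the same for the 3-cyanophenyl member and the difluoromethyl member. C8-C3 forms and C5-B9 breaks. The ring of six runs N1, C3, C8, C6, C5, B9. C8-C6 drops to a single bond, C6-C5 rises to a double bond, and N1-C3 drops to a single bond.

The one change is the group on C6. In the 3-cyanophenyl member, C6 carries a benzene ring with a cyano group meta to the bond to C6. In the difluoromethyl member, C6 carries a carbon with two fluorines and one hydrogen. C6 has the same three neighbours on both sides of the arrow, so the group sits on an atom that neither gains nor loses a bond partner, directly next to C8 and C5.

Each product is a neutral aminoborane. N1 bears the methyl group, B9 with its two fluorines, and a chain through C3 and C8 to C6, which holds the member's group and ends in the terminal methylene C5.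

No lower barrier is named where the two lie within 1.0 kcal/mol; a barrier means, for both members, the height above the reactant at its lowest located minimum; all barriers here are electronic energies from one level, B3LYP-D3(BJ)/def2-SVP; the energies in both media rest on the geometries optimised in the gas phase. The members are compared by their boat transition states, and the chair ones are left out.

In the gas phase the barrier is 13.6 kcal/mol for the 3-cyanophenyl member and 15.0 kcal/mol for the difluoromethyl member; the gap is 1.4 kcal/mol, and the lower barrier is the 3-cyanophenyl member's.

In a conductor-like polarizable continuum model of acetonitrile, the 3-cyanophenyl member has a barrier of 15.8 kcal/mol and the difluoromethyl member one of 18.1 kcal/mol; the 3-cyanophenyl member's is the lower by 2.3 kcal/mol.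

From the gas phase to the conductor-like model of acetonitrile the 3-cyanophenyl member's barrier moves by +2.2 kcal/mol and the difluoromethyl member's by +3.1 kcal/mol; taken as the difluoromethyl member's barrier less the 3-cyanophenyl member's, the gap is +1.4 kcal/mol in the gas phase and +2.3 kcal/mol in the conductor-like model of acetonitrile, a move of 0.9 kcal/mol.

Taking the counted pairs of the class together, 213 pairs of 158 reactions, 2.0 kcal/mol is the median size of a barrier's move and 0.5 kcal/mol that of a gap's; eight of ten gaps move by 1.0 kcal/mol or less; taken over the 136 pairs whose gap is called in the gas phase: the same order in the conductor-like model of acetonitrile in 119, the other order in none, too close to call in 17; the class's count takes in this pair too.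

For a further pair of this class, the gap in the gas phase carries over to the conductor-like model of acetonitrile as it is, within 1.0 kcal/mol in eight cases of ten; a single barrier is another matter: its median move, 2.0 kcal/mol, is at least twice the gap's, 0.5 kcal/mol; these numbers are on the change of medium alone, not on how true the continuum model is.

The gap of this pair moves by 0.9 kcal/mol, which lies within the 1.0 kcal/mol that covers eight cases of ten; the 3-cyanophenyl member has the lower barrier in the gas phase and in the conductor-like model of acetonitrile alike: the order holds.

How often such an estimate holds was counted on some computed cases of the class; for further cases it may hold less often.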